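The question is this: for the step `Br[C:8]([CH:6]=[CH2:3])=[CH2:9].O=C1C=CC(=O)[CH:7]=[C:1]1Br>>O=C1C=CC(=O)[C@H:7]2[CH2:3][CH:6]=[C:8](Br)[CH2:9][C@@:1]12Br`, how high is the barrier, how long are the two forming bonds at the transition state, and where on the path does the saddle point lie?

The forecaster could see the structures and the bonds that change, but it could see no number of the calculation. As drawn, from left to right, this step is a Diels-Alder reaction. Partner A is `[CH2:3]=[CH:6][C:8](=[CH2:9])Br`, which bears C3, C6, C8 and C9, and partner B is `O=C1C=CC(=O)[C:1](Br)=[CH:7]1`, which bears C1 and C7. C1 bears one bromine and C8 the other. C3-C7 and C9-C1 form, C6-C8 rises to a double bond, and C3-C6, C8-C9 and C7-C1 each drop to a single bond.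

The forecaster reasoned that both carbonyl groups of partner B would draw density from the reacting double bond. It also expected the bromine on C1 to lower the acceptor orbital further. A good electronic match with partner A should follow from both effects. The forecaster inferred a single value for the barrier from this match.

The forecaster expected the two forming bonds to differ. It reasoned that C3 and C7 were unsubstituted ends, so C3-C7 should carry the greater share of bonding. It argued that C1 would become a quaternary centre bearing bromine, and it noted that C9 would sit next to the bromine on C8. These two factors should push the C9-C1 contact further out. The forecaster also reasoned that the end of partner A remote from C8 would be the more nucleophilic terminus (probably a mistake, since lone-pair donation from the bromine on C8 favours C9), and that this remote end would reach toward C7. C3-C7 should therefore be the short contact and C9-C1 noticeably the long one, and the forecaster guessed one length for each.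

The forecaster pictured the short bond as substantially formed and the long one as lagging. Partner A should have partly planarized by then. It concluded that the transition state would be central.

Now to the calculation: here the level is ωB97M-V/def2-TZVP//B3LYP-D3(BJ)/def2-SVP in the gas phase, energies are told in electronic energy and a barrier is measured from the separated molecules, save where something else is named. For the climb split by partner, the 21.2 kcal/mol of electronic energy to distort partner A, the 11.4 kcal/mol of electronic energy to distort partner B and the electronic interaction energy of -25.1 kcal/mol between them add up to the barrier of 7.5 kcal/mol in electronic energy above the separated molecules at B3LYP-D3(BJ)/def2-SVP in the gas phase. For the step as a whole the calculation gives a 14.2 kcal/mol barrier at ωB97M-V/def2-TZVP//B3LYP-D3(BJ)/def2-SVP in the gas phase, in electronic energy, above the separated molecules. The blind forecast of 16.0 kcal/mol for the barrier in electronic energy above the separated molecules at ωB97M-V/def2-TZVP//B3LYP-D3(BJ)/def2-SVP in the gas phase came out 1.8 kcal/mol too high, which counts as a hit. Between the two ends of the step lies a reaction energy of -47.1 kcal/mol at ωB97M-V/def2-TZVP//B3LYP-D3(BJ)/def2-SVP in the gas phase, in electronic energy, between the separate, relaxed molecules of the two sides.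

The saddle point itself has a single imaginary frequency of 450i cm-1. The optimised structure has a C3-C7 distance of 2.12 Å at the transition state. The forecast of 2.12 Å for C3-C7 came out exactly right, which counts as a hit. For the other forming bond, the same structure has a C9-C1 distance of 2.36 Å. The forecast of 2.55 Å for C9-C1 came out 0.19 Å too long. The product end of the path has a C3-C7 distance of 1.55 Å at the product end of the path and a C9-C1 distance of 1.52 Å.

How far have the bonds come at the saddle point? Bond orders are Wiberg bond orders in the IAO basis and charges are IAO charges, at B3LYP-D3(BJ)/def2-SVP. The forming bonds stand at a bond order of 0.41 for C3-C7 at the transition state and a bond order of 0.30 for C9-C1. Within partner A the calculation has a bond order of 1.37 for C6-C8, a bond order of 1.43 for C3-C6 and a bond order of 1.50 for C8-C9. Partner B has a bond order of 1.39 for C7-C1. Partner A has given up 0.17 e of charge at the transition state, and partner B has taken up 0.17 e of charge at the transition state. C3-C7 has made 42% of its change in bond order at the transition state, and C9-C1 has made 29% of its change in bond order. The two forming bonds have made 36% of their change in bond order on average. Along the path the bonds change in one stage. The blind forecast that the transition state would be central does not hold: the saddle point is early.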